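Look at the ring you are given, `C[c:4]1[n:7]o[c:9](CO)[cH:6]1`. It is a five-membered ring holding one oxygen and one nitrogen side by side. C4 carries a methyl group and is bonded to N7. C9 carries a hydroxymethyl group and is bonded to the ring oxygen. Between C4 and C9 sits C6, which bears a lone hydrogen. Now look at the product, `C[C:4]1=[CH:6][C:9]2(CO)O[N:7]12`. What is new? C9-N7 forms, a bond drawn straight across the old ring. Nothing leaves the molecule. The oxygen keeps both of its neighbours, so C9, the oxygen and N7 now make a three-membered ring. C4, C6, C9 and N7 make a four-membered ring that shares the new bond with it. In the drawing, the double bond of the product stands between C4 and C6, and C9 has four single bonds.

What would you say with only these drawings in front of you? The forecaster reasoned that the delocalised ring electrons would have to localise, and that the two small fused rings should put the product at a great height above the reactant. It thought the substituents would do nothing to steer the electrons. The forecaster argued that reopening the bicycle should cost almost nothing, so the barrier should be the energy of reaction plus a small increment. The forecaster concluded that the transition state should therefore be late, with the cross-ring bond already short. It pictured a single continuous motion, so the path would run in one stage.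

Now walk along the computed path. Two conventions come ahead of any number: energies are given in electronic energy at B3LYP-D3(BJ)/def2-SVP in the gas phase, unless something else is named, and a barrier is counted from the minimum at the reactant end of the path. And for the bonds, the bond orders are of Wiberg's kind, in the IAO basis.

Which atoms do you watch? C9 and N7, which with the oxygen between them form the ring of three atoms at the saddle point. Where is the top of the hill? Keep your eye on the gap between those two atoms: at 22% of the stretch of the path in which the bonds change the electronic energy at B3LYP-D3(BJ)/def2-SVP in the gas phase is 93.9 kcal/mol above the minimum at the reactant end of the path, with C9-N7 at 1.90 Å (bond order 0.39). This point is the saddle point itself, for the transition state comes at 22% of the stretch of the path in which the bonds change.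

How high is that? At the geometry's own level the calculation finds a barrier in electronic energy above the minimum at the reactant end of the path at B3LYP-D3(BJ)/def2-SVP in the gas phase that comes to 93.9 kcal/mol. A single-point energy on the same geometry yields a barrier in electronic energy above the minimum at the reactant end of the path at ωB97M-V/def2-TZVP//B3LYP-D3(BJ)/def2-SVP in the gas phase that comes to 90.5 kcal/mol. On the height, then, the blind forecast of 58.0 kcal/mol for the barrier in electronic energy above the minimum at the reactant end of the path at B3LYP-D3(BJ)/def2-SVP in the gas phase came out 35.9 kcal/mol too low.

Move on past the summit and look at the same pair of atoms again: at 46% of the stretch of the path in which the bonds change the electronic energy at B3LYP-D3(BJ)/def2-SVP in the gas phase is 91.0 kcal/mol above the minimum at the reactant end of the path, with C9-N7 at 1.78 Å (bond order 0.61).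

What about the position of the saddle point? The blind forecast that the transition state would be late does not hold: judged by how far the bond changes have come, the transition state is early.

That leaves the profile of the path. The forecast that the path would run in one stage holds: along the path the bonds change in one stage.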